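`CCC(C)(C)[C@@:5]1([Cl:3])[N:1]=[N:7]1`

What changes at the bonds of this ring in this step, and how do I get from one reaction energy of the step to the other?

Start with the groups on the reacting atoms, as drawn: C5 carries the chlorine Cl3 and a quaternary carbon with two methyl groups and an ethyl group, while N1 and N7 carry no substituent: `CCC(C)(C)[C@@:5]1([Cl:3])[N:1]=[N:7]1>>CCC(C)(C)[C:5][Cl:3].[N:1]#[N:7]`.

As drawn, from left to right, this step is a loss of dinitrogen from a diazirine to a carbene.

On the left stands one molecule, `CCC(C)(C)[C:5]1([Cl:3])[N:1]=[N:7]1`, a three-membered ring of C5, N1 and N7 with a double bond between the two nitrogens. On the right stand two molecules. One is the carbene, `CCC(C)(C)[C:5][Cl:3]`, in which C5 carries no formal charge. The other is dinitrogen, `[N:1]#[N:7]`, made of N1 and N7. C5-N1 and C5-N7 both break. No bond forms between atoms that were apart on the left. N1-N7 rises to a triple bond.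

A single level serves throughout, B3LYP-D3(BJ)/def2-SVP in the gas phase, for geometries and harmonic frequencies too; throughout this class one molecule becomes two; both reaction energies are differences between the separate, relaxed molecules of the two sides, product side less reactant side; 298.15 K, every species an ideal gas at 1 atm. In electronic energy the reaction energy is 17.0 kcal/mol, in free energy 2.4 kcal/mol: this step's correction comes to -14.6 kcal/mol. -12.1 kcal/mol is the entropy term by itself: splitting one molecule into two trades vibration for translation and rotation; beside the entropy term stands -2.5 kcal/mol of zero-point energy and thermal enthalpy. Over 8,144 computed steps of every class in which one molecule becomes two (up to 24 non-hydrogen atoms), the median of the corrections is -15.1 kcal/mol and four in five fall between -17.1 kcal/mol and -13.3 kcal/mol; for a similar step of a class not counted here: take 15.1 kcal/mol off its electronic reaction energy; margin 2.0 kcal/mol. That margin comes from the steps counted, most of which lose a small molecule, and does not hold for every class: many steps that split a molecule take off about 18 kcal/mol. Within the class, over 107 counted steps, the correction has its median at -14.3 kcal/mol; -14.8 kcal/mol to -12.9 kcal/mol holds four of five; this step's own correction lies inside that range. For a further step of the class: take 14.3 kcal/mol off its electronic reaction energy to obtain the one in free energy; margin 1.4 kcal/mol (how far that range reaches from its median); a margin here is on the correction alone, not on the reaction energy's own accuracy. On this step the coarser rule gives 1.9 kcal/mol against 2.4 kcal/mol computed: 0.5 kcal/mol apart, inside the coarser rule's margin of 2.0 kcal/mol. With the class known, 17.0 kcal/mol less 14.3 kcal/mol comes to 2.7 kcal/mol, which leaves 0.3 kcal/mol to the computed 2.4 kcal/mol, inside the class's margin of 1.4 kcal/mol; here the class's rule comes nearer. On the same geometries the more reliable ωB97M-V/def2-TZVP gives this step an electronic reaction energy of +10.7 kcal/mol. In free energy that makes -3.9 kcal/mol, which is downhill, not uphill.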